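Here is one pair of starting structures with two ways to go. On the board you have the diene `Cc1ccc(C)o1` and the dienophile `COCC=S`. What differs between the two paths? The new bonds stay the same on both, and the difference lies in the name. One path goes by the name endo, and you can write it as `C[c:9]1o[c:1](C)[cH:6][cH:7]1.COC[CH:3]=[S:4]>>COC[C@H:3]1[C@:9]2(C)O[C@@:1](C)([CH:6]=[CH:7]2)[S:4]1`. The other goes by the name exo, and you can write it as `C[c:9]1o[c:1](C)[cH:6][cH:7]1.COC[CH:3]=[S:4]>>COC[C@@H:3]1[C@:9]2(C)O[C@@:1](C)([CH:6]=[CH:7]2)[S:4]1`.

Now put the two product sides next to each other: `COC[C@@H:3]1[S:4][C@:1]2(C)[CH:6]=[CH:7][C@@:9]1(C)O2` and `COC[C@H:3]1[S:4][C@:1]2(C)[CH:6]=[CH:7][C@@:9]1(C)O2`. The atoms are connected alike in both. The two structures differ at one centre, C3, the carbon that carries the methoxymethyl group.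

Let us read the atoms, and you should follow along on the drawing. In the diene, the ring oxygen is bonded to C9 and to C1, and each of these two carbons bears a methyl group. Both ends of the diene look alike as drawn. C7 is joined to C9, C6 is joined to C1, and C7 and C6 are the two inner carbons. In the dienophile, C3 is double-bonded to S4.

Which bonds have to change? Two bonds form on either path: C9-C3 and C1-S4. C9-C7 drops to a single bond. C6-C1 drops to a single bond as well. C7-C6 rises to a double bond. C3-S4 drops to a single bond.

What does the product look like? Walk from C9 through C3, S4, C1, C6 and C7 and back to C9, and you have gone round a six-membered ring. The oxygen keeps both its bonds and bridges C9 and C1 across that ring. At the transition state, too, the reacting atoms form a ring of six atoms, endo on one path and exo on the other.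

That leaves you with three open questions. How high is each barrier? Do the two transition states differ in how far the new bonds have come? And how do the two products compare in energy?

Take the barriers now. The level is ωB97M-V/def2-TZVP//B3LYP-D3(BJ)/def2-SVP in the gas phase, the energies are given in electronic energy and a barrier is counted from the separated molecules, unless something else is named. Both paths start from the same two molecules, and each runs up to its own saddle point. From the exo path to the endo path the barrier in electronic energy above the separated molecules at ωB97M-V/def2-TZVP//B3LYP-D3(BJ)/def2-SVP in the gas phase goes down by 4.0 kcal/mol, from 7.7 kcal/mol to 3.7 kcal/mol. What verdict comes with that gap? The endo path is favoured over the exo path, of the paths computed.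

Next, look inside the transition states. Where does each one stand along its path, and how far have C9-C3 and C1-S4 come? Charges are IAO charges and bond orders are Wiberg bond orders in the IAO basis, at B3LYP-D3(BJ)/def2-SVP. As for the position along the path, the transition state is central in both paths. Now set the two saddle points side by side, bond by bond and atom by atom: the two paths are about the same in the share of its change in bond order that C9-C3 has made, the share of its change in bond order that C1-S4 has made, the charge on C9, the charge on C1, the charge on C3 and the charge on S4, all at the transition state.

Turn from the saddle points to the two products, the structures that differ at C3. The reaction energy in electronic energy between the separate, relaxed molecules of the two sides at ωB97M-V/def2-TZVP//B3LYP-D3(BJ)/def2-SVP in the gas phase on the endo path, -19.6 kcal/mol, is lower than that on the exo path, -17.7 kcal/mol.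

You have one reading left for the same two saddle points, this time with the energies taken where the geometries were optimised: the barrier in electronic energy above the separated molecules at B3LYP-D3(BJ)/def2-SVP in the gas phase on the exo path, 3.3 kcal/mol, is higher than that on the endo path, -0.4 kcal/mol.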